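`C[Si](C)(C)C[C:4]1=[CH:3][CH:6]=[CH:9][C@H:8]1[SiH3:1]>>C[Si](C)(C)C[C@:4]1([SiH3:1])[CH:3]=[CH:6][CH:9]=[CH:8]1`

`F[C:4]1=[CH:3][CH:6]=[CH:9][C@H:8]1[SiH3:1]>>F[C@:4]1([SiH3:1])[CH:3]=[CH:6][CH:9]=[CH:8]1`

The two reactions drawn here belong to one class: read from left to right, each is a [1,5]-sigmatropic shift of a silyl group around a cyclopentadiene ring.

What stays the same in both reactions is the ring and the silyl group on it. Each reactant is a cyclopentadiene with five ring carbons, and the silyl group is the unsubstituted one, with three hydrogens on silicon. In each reactant Si1 stands on C8, the one ring carbon that carries a hydrogen and has no double bond. The same bonds change in the two reactions: Si1-C4 forms and Si1-C8 breaks. The ring double bonds shift with it: C4-C3 drops to a single bond, C3-C6 rises to a double bond, C6-C9 drops to a single bond, and C8-C9 rises to a double bond. The one group that differs sits on C4, the atom that gains the bond to silicon and a ring neighbour of C8, the atom that loses it. In the (trimethylsilyl)methyl member that group is a methylene carbon carrying a trimethylsilyl group; in the fluoro member it is a fluorine atom. Each product is again a cyclopentadiene, now with C4 as its saturated ring carbon, bearing both the silyl group and the varied group, while C8 keeps its hydrogen.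

Both members' barriers are counted from the reactant at its lowest located minimum; electronic energy and the gas phase hold for every barrier here; each structure is the one optimised at B3LYP-D3(BJ)/def2-SVP, whatever the level of its energy; no lower barrier is named where the two lie within 1.0 kcal/mol. At B3LYP/def2-SVP, the (trimethylsilyl)methyl member has a barrier of 16.0 kcal/mol and the fluoro member one of 20.2 kcal/mol, a gap of 4.2 kcal/mol with the (trimethylsilyl)methyl member as the lower. For the (trimethylsilyl)methyl member the barrier at B3LYP-D3(BJ)/def2-SVP is 14.9 kcal/mol, for the fluoro member it is 19.8 kcal/mol; between the two lies a gap of 4.9 kcal/mol, the (trimethylsilyl)methyl member being the lower. The barriers move by -1.1 kcal/mol for the (trimethylsilyl)methyl member and by -0.4 kcal/mol for the fluoro member between B3LYP/def2-SVP and B3LYP-D3(BJ)/def2-SVP; taken as the fluoro member's barrier less the (trimethylsilyl)methyl member's, the gap is +4.2 kcal/mol at B3LYP/def2-SVP and +4.9 kcal/mol at B3LYP-D3(BJ)/def2-SVP, a move of 0.7 kcal/mol. Among 132 counted pairs that 107 reactions of the class form, a gap moves by 0.4 kcal/mol in the median where a barrier moves by 0.8 kcal/mol (sizes alone), and by 0.6 kcal/mol or less in eight pairs of ten; counted over the 102 pairs whose gap is called at B3LYP/def2-SVP: the same order at B3LYP-D3(BJ)/def2-SVP in 94, the other order in none, too close to call in 8; this pair is one of those counted. If a further pair of this class is in question, carry the gap over from B3LYP/def2-SVP to B3LYP-D3(BJ)/def2-SVP unchanged and allow 0.6 kcal/mol, which covers eight cases of ten; a single barrier is another matter: its median move, 0.8 kcal/mol, is at least twice the gap's, 0.4 kcal/mol; how true either level is lies outside these numbers. With 0.7 kcal/mol, the move of this pair's gap lies beyond the 0.6 kcal/mol that eight of ten keep; the order of the two holds, with the (trimethylsilyl)methyl member the lower at B3LYP/def2-SVP as at B3LYP-D3(BJ)/def2-SVP.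

How often such an estimate holds was counted on some computed cases of the class; for further cases it may hold less often.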